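A nitro group sits on one carbon of a small ring and a phenyl group on another, and the reaction as drawn is `O=[N+]([O-])[C@H:1]1[CH2:9][C:6](c2ccccc2)=[N:2]1>>O=[N+]([O-])/[CH:1]=[N:2]\[C:6](c1ccccc1)=[CH2:9]`. The step drawn here, read from left to right, is a four-electron ring opening of a 1-azetine.

The starting material is a four-membered ring of three carbons and one nitrogen. Going round it, the ring atoms are C1, C9, C6 and N2, and N2 closes back onto C1. C1 is the stereocentre of the drawing. It carries the nitro group and one hydrogen, and a single bond joins it to N2. The nitro group is attached through its nitrogen, which is drawn with a positive formal charge, and one of its oxygens is drawn with a negative formal charge. C9, the other neighbour of C1, is a methylene carbon with two hydrogens and no further group. C6 carries the phenyl group and is joined to N2 by the one double bond of the ring. N2 bears no hydrogen and no group of its own; its neighbours are C1 and C6.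

Reading across the arrow, one bond breaks: C9-C1, and the ring opens there. No bond forms between atoms that were apart in the drawing, and no hydrogen changes its atom. C6-N2 drops to a single bond. The open-chain product has two new double bonds: N2-C1 rises to a double bond, and C9-C6 rises to a double bond. C1 now bears the nitro group and its hydrogen and is no longer a stereocentre, while C9 is a terminal methylene on the carbon that carries the phenyl group.

In this class one molecule passes through the saddle point; level, geometries and harmonic frequencies: B3LYP-D3(BJ)/def2-SVP, gas phase; both barriers count from the reactant at its lowest located minimum. Zero-point energy is what a molecule's vibrations keep at absolute zero; a barrier takes in its change from starting point to saddle point. A correction of -1.8 kcal/mol leads from 35.1 kcal/mol in electronic energy to 33.3 kcal/mol with zero-point energy. 329 reactions counted for the class: a median correction of -1.8 kcal/mol, four in five between -2.1 kcal/mol and -1.5 kcal/mol. For a further reaction of the class: its electronic barrier less 1.8 kcal/mol, margin 0.3 kcal/mol: enough in at least four of five counted reactions. Here: 33.3 kcal/mol with the median correction, 33.3 kcal/mol by the calculation: 0.0 kcal/mol apart, inside the margin.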